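`[CH:8]#[N+:2][CH2-:4].C[N:5](C)/[CH:3]=[CH:1]/C=O`

Start with what hangs on the reacting atoms. The alkene carries a dimethylamino group on C3, attached through N5, and an aldehyde group on C1, and each of these two carbons has one hydrogen. The alkene is drawn trans, with those two groups on opposite sides of the double bond. The other molecule is a bare three-atom chain with no substituents at all: C8 has one hydrogen, N2 in the middle has none, and C4 is a methylene end with two. N2 bears the formal positive charge and C4 the formal negative charge. The whole reaction as drawn: `[CH:8]#[N+:2][CH2-:4].C[N:5](C)/[CH:3]=[CH:1]/C=O>>C[N:5](C)[C@H:3]1[CH:8]=[N:2][CH2:4][C@@H:1]1C=O`.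

The step drawn here, read from left to right, is a 1,3-dipolar cycloaddition of a nitrile ylide to an alkene.

In the ylide, C8 is triple-bonded to N2, and N2 is singly bonded to C4. The two carbon ends of that chain, C8 and C4, are the atoms that take up the alkene carbons. C8 pairs with C3, the carbon bearing the dimethylamino group, and C4 pairs with C1, the carbon bearing the aldehyde group. C8-C3 forms, C4-C1 forms, and C3-C1 drops to a single bond, all in the same step. The product holds a new five-membered ring of four carbons and one nitrogen. C8 and N2 are joined there by a double bond, the formal charges are gone, and C3 and C1 are now ring carbons, each with its group and one hydrogen, with the stereochemistry drawn at both.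

On geometries from B3LYP-D3(BJ)/def2-SVP throughout: electronic energies in the gas phase, with barriers from the separated molecules. Between B3LYP/def2-SVP and B3LYP-D3(BJ)/def2-SVP this step's barrier moves by -8.0 kcal/mol: from 13.6 kcal/mol to 5.6 kcal/mol. That move has a median of -7.1 kcal/mol in its class (104 steps computed alike) and runs from -8.1 kcal/mol to -6.3 kcal/mol in eight of ten: this step lies inside that span. In eight of ten or more of these steps the class's median, added to the barrier at B3LYP/def2-SVP, gave the barrier at B3LYP-D3(BJ)/def2-SVP to within 1.0 kcal/mol: on a next step of the class computed alike allow for that much. On this step itself 13.6 kcal/mol with the median added gives 6.5 kcal/mol, 0.9 kcal/mol from the 5.6 kcal/mol at B3LYP-D3(BJ)/def2-SVP: within that allowance; taken as it is, the barrier at B3LYP/def2-SVP misses that at B3LYP-D3(BJ)/def2-SVP by 8.0 kcal/mol; this step is itself among the 104 steps counted.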